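The bonds to be made and broken in this step can be read from the labelled reaction: `CS[CH:1]=[C:5]=O.C1[CH:9]=[CH:7]1>>CS[C@@H:1]1[C:5](=O)[C@H:9]2C[C@@H:7]12`. As drawn, from left to right, this step is a [2+2] cycloaddition of a ketene with an alkene to a cyclobutanone. Two bonds have to be made, C1-C7 and C5-C9. What gives way is a pair of double bonds: C1-C5 drops to a single bond, and C9-C7 drops to a single bond. The new bonds join C1 to C7 and C5 to C9, and each joins a carbon of one molecule to a carbon of the other.

The ketene `CS[CH:1]=[C:5]=O` is a short chain in which C5 stands in the middle, with a double bond to oxygen on one side and a double bond to C1 on the other. Those two neighbours are all that C5 has. C1 carries one hydrogen and a methylthio group, attached through sulfur, with the methyl carbon at the far end of the sulfur. The carbon-oxygen double bond is drawn on both sides of the reaction and stands outside the list of changes.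

The alkene `[CH:7]1=[CH:9]C1` is cyclopropene, a three-membered ring made of the two alkene carbons, C9 and C7, and one methylene carbon. C9 and C7 each carry one hydrogen and are each bonded to that methylene carbon, which takes part in none of the bond changes.

This is a pure addition: the ketene brings five heavy atoms, the alkene brings three, and all eight appear in the product. The product `CS[C@@H:1]1[C:5](=O)[C@H:9]2C[C@H:7]21` has a new four-membered ring of C1, C5, C9 and C7, in which C5 is now a ketone carbon and C1 bears the methylthio group and its hydrogen. The three-membered ring remains and shares the C9-C7 bond with the new ring, and the drawing fixes the configuration at C1, C9 and C7.

In this class two molecules meet at the saddle point; level, geometries and harmonic frequencies: B3LYP-D3(BJ)/def2-SVP; ideal gases, 298.15 K, 1 atm each; barriers count from the separated molecules. The Gibbs free energy of activation is the electronic barrier plus the changes in zero-point energy and thermal enthalpy, plus the entropy term, which is minus the temperature times the change in entropy. The barrier goes from 11.8 kcal/mol in electronic energy to 24.8 kcal/mol in free energy: by +13.0 kcal/mol. Two molecules become one unit at the saddle point, so free motion turns into vibration: the entropy term alone comes to +12.5 kcal/mol. Over 86 counted reactions of the class: a median of +14.1 kcal/mol, +12.9 kcal/mol to +14.9 kcal/mol for four in five; here it lies inside that range. A margin of 1.2 kcal/mol around the electronic barrier plus 14.1 kcal/mol took in at least four in five of these reactions: keep it for a further reaction. Here: 25.9 kcal/mol by the sum, 24.8 kcal/mol by the calculation: 1.1 kcal/mol apart, inside the margin.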